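Groups first, as drawn: `O=[C:2]=[CH:6]Br.COC(=O)OC[CH:9]=[O:3]>>COC(=O)OC[C@@H:9]1[C@H:6](Br)[C:2](=O)[O:3]1`. Bromine and one hydrogen sit on C6, C6 is doubly bonded to C2, and C2 also carries a doubly bonded oxygen. C9 is an aldehyde carbon, doubly bonded to O3, and next to it lies a methylene whose oxygen leads into a methyl carbonate.

As drawn, from left to right, this step is a [2+2] cycloaddition of a ketene with a carbonyl compound to a beta-lactone.

C2-O3 and C6-C9 are the new bonds. C6-C2 drops to a single bond, and C9-O3 drops to a single bond. The product holds a four-membered ring.

The forecaster reasoned that the bromine on C6 would make C2 more electrophilic and so lower the barrier. The forecaster thought that the carbonate-bearing methylene would weaken O3 as a donor and make C9 a better acceptor. It expected the orbital crossing to remain costly with no Lewis acid or amine present. The forecaster reasoned that trading two pi bonds for two new single bonds would pay strongly; it also expected the four-membered lactone to give some of that back.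

Now the calculation. Unless something else is named, an energy here is an electronic energy at ωB97M-V/def2-TZVP on geometries from B3LYP-D3(BJ)/def2-SVP in the gas phase, and a barrier is counted from the separated molecules. For this step the calculation gives a barrier in electronic energy above the separated molecules at ωB97M-V/def2-TZVP//B3LYP-D3(BJ)/def2-SVP in the gas phase that comes to 18.7 kcal/mol. On the height of the barrier, the blind forecast of 31.0 kcal/mol for the barrier in electronic energy above the separated molecules at ωB97M-V/def2-TZVP//B3LYP-D3(BJ)/def2-SVP in the gas phase came out 12.3 kcal/mol too high.

Next, the ladder of energy kinds, beginning with vibrations. The first rung is a barrier in electronic energy with zero-point energy above the separated molecules at ωB97M-V/def2-TZVP//B3LYP-D3(BJ)/def2-SVP in the gas phase that comes to 20.3 kcal/mol. Thermal terms come next. The second rung is a barrier in enthalpy above the separated molecules at ωB97M-V/def2-TZVP//B3LYP-D3(BJ)/def2-SVP in the gas phase that comes to 19.7 kcal/mol.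

One more kind is left on the ladder. The free energy of activation is the free energy of the saddle point minus that of the starting molecules, the quantity that enters the rate constant in transition state theory. Its plain harmonic form comes first. Here the calculation has a barrier in free energy (harmonic, 1 atm) above the separated molecules at ωB97M-V/def2-TZVP//B3LYP-D3(BJ)/def2-SVP in the gas phase that comes to 33.2 kcal/mol. Two choices remain: the treatment of the low modes and the standard state. The low modes alone give a barrier in free energy (low modes after Grimme, 1 atm) above the separated molecules at ωB97M-V/def2-TZVP//B3LYP-D3(BJ)/def2-SVP in the gas phase that comes to 34.1 kcal/mol. The standard state alone gives a barrier in free energy (harmonic, 1 M) above the separated molecules at ωB97M-V/def2-TZVP//B3LYP-D3(BJ)/def2-SVP in the gas phase that comes to 31.3 kcal/mol. Both choices at once give a barrier in free energy (low modes after Grimme, 1 M) above the separated molecules at ωB97M-V/def2-TZVP//B3LYP-D3(BJ)/def2-SVP in the gas phase that comes to 32.2 kcal/mol.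

Same geometries, other levels. Side by side, the barrier in electronic energy above the separated molecules in the gas phase, always with the saddle point and the minima on both sides as optimised at B3LYP-D3(BJ)/def2-SVP, comes to 14.8 kcal/mol at B3LYP-D3(BJ)/def2-SVP, 20.4 kcal/mol at B3LYP/6-31G(d), 14.8 kcal/mol at PBE0-D3(BJ)/def2-TZVP and 18.7 kcal/mol at ωB97M-V/def2-TZVP. Now the shifts against the level of the geometries. Going from B3LYP-D3(BJ)/def2-SVP to B3LYP/6-31G(d)//B3LYP-D3(BJ)/def2-SVP, in electronic energy in the gas phase, raises the barrier, counted from the separated molecules, by 5.6 kcal/mol. Going from B3LYP-D3(BJ)/def2-SVP to PBE0-D3(BJ)/def2-TZVP//B3LYP-D3(BJ)/def2-SVP, in electronic energy in the gas phase, moves the barrier, counted from the separated molecules, by 0.1 kcal/mol, which counts as about the same.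

Continuum media come last. Going from the gas phase to a conductor-like polarizable continuum model of acetonitrile at B3LYP-D3(BJ)/def2-SVP, in electronic energy, raises the barrier, counted from the separated molecules, by 2.2 kcal/mol, and going from the gas phase to the SMD (solvation model based on density) continuum model of acetonitrile at B3LYP-D3(BJ)/def2-SVP, in electronic energy, raises the barrier, counted from the separated molecules, by 1.6 kcal/mol. The second solvent gets the same two models. Going from the gas phase to a conductor-like polarizable continuum model of toluene at B3LYP-D3(BJ)/def2-SVP, in electronic energy, raises the barrier, counted from the separated molecules, by 1.2 kcal/mol, and going from the gas phase to the SMD (solvation model based on density) continuum model of toluene at B3LYP-D3(BJ)/def2-SVP, in electronic energy, moves the barrier, counted from the separated molecules, by 1.0 kcal/mol, which counts as about the same.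

Where does the step lead? The step closes with a reaction energy in electronic energy between the minima at the two ends of the path at ωB97M-V/def2-TZVP//B3LYP-D3(BJ)/def2-SVP in the gas phase that comes to -31.2 kcal/mol. Beside it stands a reaction energy in electronic energy between the minima at the two ends of the path at B3LYP-D3(BJ)/def2-SVP in the gas phase that comes to -28.9 kcal/mol. The calculation also has a reaction energy in electronic energy between the separate, relaxed molecules of the two sides at ωB97M-V/def2-TZVP//B3LYP-D3(BJ)/def2-SVP in the gas phase that comes to -37.0 kcal/mol. The blind forecast of -27.0 kcal/mol for the reaction energy in electronic energy between the separate, relaxed molecules of the two sides at ωB97M-V/def2-TZVP//B3LYP-D3(BJ)/def2-SVP in the gas phase came out 10.0 kcal/mol too high.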